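Look at the structures before any number. Here is the phenyl member as drawn: `[F:6][C:5][F:2].CC(C)(c1ccccc1)[C:8]#[CH:9]>>CC(C)(c1ccccc1)[C:8]1=[CH:9][C:5]1([F:6])[F:2]`. You see a carbene carbon, C5, with its two fluorines, F2 and F6, and a terminal alkyne. C9 of that alkyne carries one hydrogen, and C8 carries a quaternary carbon. That quaternary carbon holds two methyl groups and a phenyl ring. What changes in the second member? The alkyne there is `[CH:9]#[C:8]C(C)(C)C(=O)OCC`, with an ethoxycarbonyl group in place of the phenyl group. Where does the varied group sit? It sits on the quaternary carbon, and that one carbon stands between the group and C8. Which bonds must form? C5-C8 and C5-C9 form, and the triple bond between C8 and C9 is drawn as a double bond in the product. Both products hold a three-membered ring.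

What would you expect from the structures alone? The forecaster reasoned that the carbene would be electrophilic and would take up density from the triple bond. It reasoned that the barrier would answer mainly to how rich in electrons that bond would be. The forecaster argued that the quaternary carbon would insulate the group and leave an inductive effect. The ester should pull density through that carbon, and the alkyne should become a poorer donor toward the carbene. The phenyl group should pull much less, and the alkyne should stay somewhat more nucleophilic. The forecaster pictured the ring near the incoming carbene and expected a small dispersion stabilization from it. Both effects should point the same way. The forecaster concluded that the phenyl member would have the lower barrier, and it guessed a size for the gap.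

Energies are given in electronic energy at ωB97M-V/def2-TZVP//B3LYP-D3(BJ)/def2-SVP in the gas phase and a barrier is counted from the separated molecules, unless something else is named. On the order of the two members, the blind forecast that the phenyl member would have the lower barrier does not hold: the barrier in electronic energy above the separated molecules at ωB97M-V/def2-TZVP//B3LYP-D3(BJ)/def2-SVP in the gas phase for the phenyl member, 12.2 kcal/mol, is higher than that for the ethoxycarbonyl member, 9.9 kcal/mol. The blind forecast of 1.2 kcal/mol for the gap by which the phenyl member would lie below the other, both barriers taken in electronic energy above the separated molecules at ωB97M-V/def2-TZVP//B3LYP-D3(BJ)/def2-SVP in the gas phase, came out 3.5 kcal/mol too large. From one member to the other, the barrier in electronic energy above the separated molecules at ωB97M-V/def2-TZVP//B3LYP-D3(BJ)/def2-SVP in the gas phase of the ethoxycarbonyl member lies 2.3 kcal/mol below that of the phenyl member.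

Now look at each transition state. By bond order is meant the Wiberg bond order in the IAO basis, at B3LYP-D3(BJ)/def2-SVP. The varied group stands one carbon away from C8. The next bond to ask about is C5-C8, beside its partner C5-C9. What do you read in the phenyl member? C5-C8 at the transition state of the phenyl member, 1.96 Å, is shorter than C5-C9, 2.49 Å. And with the ethoxycarbonyl group in place? C5-C8 at the transition state of the ethoxycarbonyl member, 1.94 Å, is shorter than C5-C9, 2.51 Å. Side by side, the two members are about the same in the C5-C9 distance, the C5-C8 distance, the share of its change in bond order that C5-C9 has made and the share of its change in bond order that C5-C8 has made, all at the transition state. Where on the path do these saddle points stand? The transition state is early in both members. And where does the step end, once the ring has closed? The reaction energy in electronic energy between the separate, relaxed molecules of the two sides at ωB97M-V/def2-TZVP//B3LYP-D3(BJ)/def2-SVP in the gas phase for the phenyl member, -51.0 kcal/mol, and that for the ethoxycarbonyl member, -51.8 kcal/mol, are about the same. One last look at the two barriers: the barrier in electronic energy above the separated molecules at B3LYP-D3(BJ)/def2-SVP in the gas phase for the ethoxycarbonyl member, 2.4 kcal/mol, is lower than that for the phenyl member, 5.7 kcal/mol.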